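Reading `CC(=O)[CH:3]=[N+:1]=[N-:4].FC(F)(F)c1ccc(C[C:2]#[CH:6])cc1>>CC(=O)[C@@H:3]1[N:1]=[N:4][CH:6]=[C:2]1Cc1ccc(C(F)(F)F)cc1`, the bonds to make are C3-C2 and N4-C6. The diazo carbon C3, which carries the acetyl group, has to reach C2, the inner alkyne carbon with the methylene group on it, and the terminal nitrogen N4 has to reach the terminal alkyne carbon C6. Nothing on the drawing breaks outright. C3-N1 drops to a single bond, and the triple bond C2-C6 becomes a double bond. In the product, C3, N1, N4, C6 and C2 make up a five-membered ring.

As drawn, from left to right, this step is a 1,3-dipolar cycloaddition of a diazo compound to an alkyne.

The saddle point and the minima on both sides were optimised at B3LYP-D3(BJ)/def2-SVP in the gas phase, and every other level here is a single point on those geometries. At the saddle point the reacting atoms form a ring of five atoms, and the carbonyl group on C3 is s-trans, its oxygen on the side of its bond to C3 away from the double bond C3-N1.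

Anyone choosing a reaction from a paper has two plain questions at this point. How high is the barrier for this pair? And how far does that number differ from one level to the next?

The setting, unless another is named: electronic energy, B3LYP-D3(BJ)/def2-SVP, the gas phase, with a barrier measured from the complex of the two partners.

Take the shifts before the barriers, one functional after another, each counted from the geometry's own level. Going from B3LYP-D3(BJ)/def2-SVP to B3LYP/6-31G(d)//B3LYP-D3(BJ)/def2-SVP, in electronic energy in the gas phase, moves the barrier, counted from the complex of the two partners, by 0.4 kcal/mol: the two values count as about the same. Next in line, going from B3LYP-D3(BJ)/def2-SVP to PBE0-D3(BJ)/def2-TZVP//B3LYP-D3(BJ)/def2-SVP, in electronic energy in the gas phase, moves the barrier, counted from the complex of the two partners, by 0.5 kcal/mol: the two values count as about the same. Then, going from B3LYP-D3(BJ)/def2-SVP to M06-2X/def2-TZVP//B3LYP-D3(BJ)/def2-SVP, in electronic energy in the gas phase, raises the barrier, counted from the complex of the two partners, by 4.9 kcal/mol. Finally, going from B3LYP-D3(BJ)/def2-SVP to ωB97M-V/def2-TZVP//B3LYP-D3(BJ)/def2-SVP, in electronic energy in the gas phase, raises the barrier, counted from the complex of the two partners, by 3.1 kcal/mol.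

Now the barriers themselves, in that order, starting from the geometry's own level. The calculation gives a barrier of 21.6 kcal/mol at B3LYP-D3(BJ)/def2-SVP in the gas phase, in electronic energy, above the complex of the two partners. Next stands a barrier of 22.0 kcal/mol at B3LYP/6-31G(d)//B3LYP-D3(BJ)/def2-SVP in the gas phase, in electronic energy, above the complex of the two partners. The third entry is a barrier of 22.1 kcal/mol at PBE0-D3(BJ)/def2-TZVP//B3LYP-D3(BJ)/def2-SVP in the gas phase, in electronic energy, above the complex of the two partners. After that comes a barrier of 26.5 kcal/mol at M06-2X/def2-TZVP//B3LYP-D3(BJ)/def2-SVP in the gas phase, in electronic energy, above the complex of the two partners. The list closes with a barrier of 24.7 kcal/mol at ωB97M-V/def2-TZVP//B3LYP-D3(BJ)/def2-SVP in the gas phase, in electronic energy, above the complex of the two partners.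

One more question belongs to the same path: where does the ring product lie against the complex it starts from? The geometry's own level yields a -39.9 kcal/mol reaction energy at B3LYP-D3(BJ)/def2-SVP in the gas phase, in electronic energy, between the minima at the two ends of the path. In the same order as before, the next computed value is a -42.2 kcal/mol reaction energy at B3LYP/6-31G(d)//B3LYP-D3(BJ)/def2-SVP in the gas phase, in electronic energy, between the minima at the two ends of the path. Then comes a -45.6 kcal/mol reaction energy at PBE0-D3(BJ)/def2-TZVP//B3LYP-D3(BJ)/def2-SVP in the gas phase, in electronic energy, between the minima at the two ends of the path. The fourth entry is a -37.7 kcal/mol reaction energy at M06-2X/def2-TZVP//B3LYP-D3(BJ)/def2-SVP in the gas phase, in electronic energy, between the minima at the two ends of the path. The list closes with a -43.1 kcal/mol reaction energy at ωB97M-V/def2-TZVP//B3LYP-D3(BJ)/def2-SVP in the gas phase, in electronic energy, between the minima at the two ends of the path.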